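How high is the price of moving one hydrogen from a ring carbon onto the end oxygen of a carbonyl oxide? Here is the reaction, with the reacting atoms labelled: `C1CC(/[C:6](=[O+:7]/[O-:8])[CH:5]2CCC2)C1>>C1CC([C:6]([O:7][OH:8])=[C:5]2CCC2)C1`. The step drawn here, read from left to right, is a 1,4-shift of a hydrogen from the syn alkyl group of a carbonyl oxide to its end oxygen.

Start with what you can read off the drawing. The molecule carries two four-membered rings. C6 holds both of them, and it is doubly bonded to O7. O7 has a formal plus charge, and O8, attached to it, a formal minus charge. C5 is a ring carbon joined to C6, and it holds H5.

Which bonds have to change? H5-O8 forms and H5-C5 breaks. C5-C6 rises to a double bond, and C6-O7 drops to a single bond. In the product, both oxygens are neutral and O8 bears the former H5. That leaves you with some open questions. How long are the two bonds to H5 at the saddle point? How far has each one come? Where between reactant and product does the saddle point lie?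

Charges are IAO charges and bond orders are Wiberg bond orders in the IAO basis, at B3LYP-D3(BJ)/def2-SVP. Take the lengths to begin with. The optimised structure has 1.34 Å for H5-O8 and 1.35 Å for H5-C5 at the transition state. For scale, you start from H5-C5 measuring 1.10 Å at the reactant end of the path and finish with H5-O8 measuring 0.97 Å at the product end of the path. And the bond orders? The calculation finds an H5-O8 bond order of 0.39 at the transition state and an H5-C5 bond order of 0.48. H5-O8 stands at 43% of its change in bond order, and H5-C5 stands at 47% of its change in bond order. H5-C5 and H5-O8 are about equally far along at the transition state. You can also read this from a synchronicity of 0.96 at the transition state. The two forming and breaking bonds have made 45% of their change in bond order on average at the transition state. This is a central transition state. Along the path the bonds change in one stage.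

What about the backbone between C5 and O7? There you find a C5-C6 bond order of 1.31 at the transition state and a C6-O7 bond order of 1.29.

Now, what happens to the charge on the travelling hydrogen? You begin with H5 with a charge of 0.16 e at the reactant end of the path and arrive at H5 with a charge of 0.24 e at the transition state. The carbon it leaves shows C5 with a charge of -0.14 e at the reactant end of the path and C5 with a charge of -0.20 e at the transition state. The receiving oxygen shows O8 with a charge of -0.47 e at the reactant end of the path and O8 with a charge of -0.40 e at the transition state.

That brings you back to the price. The level is B3LYP-D3(BJ)/def2-TZVP//B3LYP-D3(BJ)/def2-SVP in the gas phase, the energies are given in electronic energy with zero-point energy and a barrier is counted from the reactant at its lowest located minimum, unless something else is named. The climb comes out as a barrier of 16.4 kcal/mol in electronic energy with zero-point energy above the reactant at its lowest located minimum at B3LYP-D3(BJ)/def2-TZVP//B3LYP-D3(BJ)/def2-SVP in the gas phase. And where does the step end? It closes with a -13.4 kcal/mol reaction energy in electronic energy with zero-point energy between the reactant and the product, each at its lowest located minimum at B3LYP-D3(BJ)/def2-TZVP//B3LYP-D3(BJ)/def2-SVP in the gas phase.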